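How does the step `O=[S:6]1(=O)[CH2:7][C:9](c2cc(F)cc(F)c2)=[C:2](C(F)(F)F)[CH2:5]1>>O=[S:6]=O.Fc1cc(F)cc([C:9](=[CH2:7])[C:2](C(F)(F)F)=[CH2:5])c1` run, and how high is its barrier?

Let us take it slowly and begin with the drawing. On the left stands one molecule, and it is a five-membered ring. Walking round that ring from the sulfur, we meet S6, C7, C9, C2, C5 and then S6 again. S6 carries two oxygen atoms. C7 and C5 are the two methylene groups, each bonded to S6, and each carries two hydrogens. C9 and C2 are joined by the ring's drawn double bond. The difluorophenyl group sits on C9, next to C7. The trifluoromethyl group sits on C2, next to C5. So each carbon bonded to sulfur has a carbon of the double bond beside it, and the two groups on that double bond differ.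

Now compare the right-hand side. There are two molecules. One is sulfur dioxide, made of S6 and its two oxygens. The other is an open chain in which C7, C9, C2 and C5 are bonded in that order. Both groups stay where they were, on C9 and C2, and neither has a bond on the list of changes. Reading off the difference, C7-S6 breaks and C5-S6 breaks. C7-C9 rises to a double bond, C2-C5 rises to a double bond, and C9-C2 drops to a single bond.

The step drawn here, read from left to right, is a cheletropic loss of sulfur dioxide from a 3-sulfolene to a diene.

Before any number, let us hear what a forecaster would say from the structures alone. The forecaster reasoned that the electrons of the two breaking bonds would flow into the new pi system. It concluded that no intermediate would be needed and that the path should run in one stage. The forecaster expected the difluorophenyl group to conjugate with the developing C7-C9 double bond. It reasoned that the trifluoromethyl group on C2 would offer no such help. The forecaster concluded that C7-S6 should change before C5-S6. The forecaster judged that the transition state should sit near the middle of the path. For the height, the forecaster reasoned from the cost of breaking two carbon-sulfur bonds, a cost that would be partly compensated along a pericyclic path.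

Now let us follow the atoms along the path, and two conventions come in here. Energies are given in electronic energy at B3LYP-D3(BJ)/def2-SVP in the gas phase, unless something else is named, and a barrier is counted from the minimum at the reactant end of the path. Also, by bond order is meant the Wiberg bond order in the IAO basis.

Keep your eye on S6 and its two bonds to carbon. How far have they stretched partway up the climb? 26% into the stretch of the path in which the bonds change, the electronic energy at B3LYP-D3(BJ)/def2-SVP in the gas phase stands at 13.4 kcal/mol above the minimum at the reactant end of the path; C7-S6 is 1.95 Å long (bond order 0.64), C5-S6 is 2.13 Å long (0.54).

Next comes the top of the climb. Where does the transition state lie? The transition state lies at 50% of the stretch of the path in which the bonds change. And how high is it? The calculation gives a barrier in electronic energy above the minimum at the reactant end of the path at B3LYP-D3(BJ)/def2-SVP in the gas phase that comes to 19.7 kcal/mol. Beside that figure stands a barrier in electronic energy above the minimum at the reactant end of the path at ωB97M-V/def2-TZVP//B3LYP-D3(BJ)/def2-SVP in the gas phase that comes to 34.0 kcal/mol.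

Turning to the height: the blind forecast of 33.0 kcal/mol for the barrier in electronic energy above the minimum at the reactant end of the path at B3LYP-D3(BJ)/def2-SVP in the gas phase was 13.3 kcal/mol too high. The blind forecast that the transition state would be central holds: judged by how far the bond changes have come, the transition state is central. And for the shape of the path, the forecast that the path would run in one stage holds: along the path the bonds change in one stage.

Do the two bonds to sulfur change together or one after the other? C7-S6 is half changed at 52% of the stretch of the path in which the bonds change, and C5-S6 is half changed at 43% of that stretch. The blind forecast that C7-S6 would change before C5-S6 along the path has the numbers leaning against it: they put C5-S6 ahead, though not by enough on every measure for a firm call.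

Now go past the transition state and look at S6 and its two carbon neighbours once more. What is left of those two bonds? 97% into the stretch of the path in which the bonds change, the electronic energy at B3LYP-D3(BJ)/def2-SVP in the gas phase stands at 8.8 kcal/mol above the minimum at the reactant end of the path; C7-S6 is 2.76 Å long (bond order 0.08), C5-S6 is 2.92 Å long (0.04). The point at 97% of that stretch is not the path's end: its energy stands 8.6 kcal/mol above the minimum at the product end of the path. The step as drawn has a reaction energy in electronic energy between the minima at the two ends of the path at B3LYP-D3(BJ)/def2-SVP in the gas phase that comes to 0.2 kcal/mol. A basis as small as def2-SVP describes oxidised sulfur poorly. On the same geometries the more reliable ωB97M-V/def2-TZVP gives this step a reaction energy of +12.0 kcal/mol.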